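Which bonds change when this ether with its nitrogen ring rearranges, and how high is the barrier?

Good question, and the drawing alone answers a large part of it, so start there: `c1cc(/[CH:1]=[CH:6]\[O:3][CH2:5][CH:7]=[CH2:4])ccn1>>c1cc([C@@H:1]([CH2:4][CH:7]=[CH2:5])[CH:6]=[O:3])ccn1`. Take the left side atom by atom. C1 is an alkene carbon that carries one hydrogen and a six-membered ring with one nitrogen, attached through the ring carbon opposite the nitrogen. Its double-bond partner C6 carries O3. On the other side of O3 sits the methylene C5, then C7, which is double-bonded to the terminal methylene C4. So O3 links a vinyl unit to an allyl unit, and C1 and C4 stand at the two ends of one chain: C1, C6, O3, C5, C7, C4. That is the allyl vinyl ether of the Claisen rearrangement. The nitrogen ring lies outside this chain, and its bonds stay as drawn.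

Now read the right side against the left. C1 has a new neighbour, C4, so C1-C4 forms. O3 has parted from C5, so O3-C5 breaks. C6-O3 rises to a double bond, which makes C6 the carbon of an aldehyde, and C1-C6 drops to a single bond. At the other end of the chain, C5-C7 rises to a double bond and C7-C4 drops to a single bond, so C5 is now the terminal methylene of an allyl group hanging on C1. C1 ends up with four different groups: hydrogen, the nitrogen ring, the aldehyde carbon C6 and the methylene C4. The product therefore has a stereocentre at C1. All six bond changes belong to the same step, and at its saddle point the six reacting atoms form a chair ring.

That leaves the height of the barrier. Each number in a solvent rests on single points at the gas-phase geometries, in electronic energy at B3LYP-D3(BJ)/def2-SVP, and is set against the gas phase; the barrier is counted from the minimum at the reactant end of the path; up to 0.5 kcal/mol counts as about the same. Computed for this rearrangement, the step has a barrier of 25.7 kcal/mol in the gas phase. For acetonitrile, the conductor-like model lowers the barrier by 0.4 kcal/mol; SMD leaves it unchanged to the tenth of a kcal/mol: both count as about the same as in the gas phase. For toluene, the conductor-like model lowers the barrier by 0.2 kcal/mol; SMD raises it by 0.1 kcal/mol: both count as about the same as in the gas phase. Acetonitrile and toluene leave the barrier about where the other does, 0.2 kcal/mol apart, both in the conductor-like model. Charges are IAO charges. The labelled atoms are, as drawn, the five carbons and one oxygen of the chain, C1, C6, O3, C5, C7 and C4, and at them C1-C4 forms, O3-C5 breaks, C6-O3 and C5-C7 rise to double bonds, and C1-C6 and C7-C4 drop to single bonds. At the transition state the labelled atoms bear 0.18 e more charge, signs aside, than at the reactant end of the path. In every 100 steps computed alike whose labelled atoms bear over 0.10 e more charge, signs aside, at the transition state, acetonitrile in the conductor-like model lowers the barrier in 64, raises it in 15 and leaves it about the same in 21: this step belongs to the 21 with about the same barrier; in SMD acetonitrile leaves this step's barrier about the same.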